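The chloro member is `O=[C:5]=[CH:7]Cl.C[C:3](C)=[C:4]=O>>C[C:3]1(C)[C:5](=O)[CH:7](Cl)[C:4]1=O`, and the hydrogen member is `O=[C:5]=[CH2:7].C[C:3](C)=[C:4]=O>>C[C:3]1(C)[C:5](=O)[CH2:7][C:4]1=O`. One class holds both reactions shown: taken from left to right as drawn, either one is a [2+2] cycloaddition of two ketenes to a cyclobutane-1,3-dione.

Both reactions share one left-hand partner, the ketene with two methyl groups on C3 and with C4 as its carbonyl carbon. The other left-hand partner is also a ketene, with C5 as its carbonyl carbon and C7 as its terminal carbon. On the right-hand side of each reaction stands one molecule, a four-membered ring of C3, C5, C7 and C4 with carbonyl groups on C5 and C4. The right-hand side has two bonds that the left-hand side lacks: C7-C4 and C5-C3. C7-C5 drops to a single bond, and C3-C4 drops to a single bond. The one group that is changed sits on C7: a chlorine atom in the chloro member, a hydrogen atom in the hydrogen member. On each side of both reactions, C7 is an atom whose bonds change, and the group stands directly on it.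

Either member's reaction energy is a difference between the separate, relaxed molecules of the two sides: right-hand side less left-hand side; lower means more negative or less positive, and a lower member is named only where the two differ by more than 1.0 kcal/mol; the reaction energies compared are electronic ones, for the gas phase; the structures of reactants and products were optimised once, at B3LYP-D3(BJ)/def2-SVP, and both levels use them. At B3LYP-D3(BJ)/def2-SVP, -33.9 kcal/mol is computed as the reaction energy of the chloro member, -28.7 kcal/mol as that of the hydrogen member: a difference of 5.2 kcal/mol, and the chloro member lies lower. At ωB97M-V/def2-TZVP the reaction energy of the chloro member is -34.3 kcal/mol and that of the hydrogen member -28.8 kcal/mol, so that the chloro member lies 5.5 kcal/mol lower. Run the hydrogen member's reaction forwards and the chloro member's backwards, on paper: the energy of that exchange is the hydrogen member's reaction energy less the chloro member's. The chloro member's reaction energy shifts by -0.4 kcal/mol between B3LYP-D3(BJ)/def2-SVP and ωB97M-V/def2-TZVP; the hydrogen member's shifts by -0.1 kcal/mol; the difference reads +5.2 kcal/mol at B3LYP-D3(BJ)/def2-SVP and +5.5 kcal/mol at ωB97M-V/def2-TZVP and so changes by 0.3 kcal/mol. Within the class (31 counted pairs from 32 reactions), a reaction energy shifts by 0.6 kcal/mol in the median, a difference by 0.7 kcal/mol (sizes only); eight in ten differences change by 1.4 kcal/mol at most; of 25 pairs with a lower member at B3LYP-D3(BJ)/def2-SVP, that member is still the lower at ωB97M-V/def2-TZVP in 24, the other one in none, and the call is too close in 1; this pair is part of that count. In the case of one more pair from this class, carry the difference at B3LYP-D3(BJ)/def2-SVP over unchanged; eight times out of ten the difference at ωB97M-V/def2-TZVP lies within 1.4 kcal/mol of that; in 24 of the 25 ranked pairs the lower member stays the same; single reaction energies are shifted no more than differences in this class: 0.6 kcal/mol against 0.7 kcal/mol in the median; agreement between the two settings is counted; the accuracy of either level is a separate matter. This pair's own difference changes by 0.3 kcal/mol between the two settings, within the rule's 1.4 kcal/mol; the ranking is the same both times: the chloro member lies lower at B3LYP-D3(BJ)/def2-SVP and at ωB97M-V/def2-TZVP.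

How often such an estimate holds was counted on some computed cases of the class; for further cases it may hold less often.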